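`O=[N+]([O-])[C:10]1=[C:5](C(F)(F)F)[C@@H:7]2[CH:9]=[CH:8][C@@:2]1(Cl)[CH2:4][CH2:3]2`

Two bonds have to break, C2-C4 and C7-C3, and I write the step down so that I can read it from the structures: `O=[N+]([O-])[C:10]1=[C:5](C(F)(F)F)[C@@H:7]2[CH:9]=[CH:8][C@@:2]1(Cl)[CH2:4][CH2:3]2>>O=[N+]([O-])[c:10]1[c:2](Cl)[cH:8][cH:9][cH:7][c:5]1C(F)(F)F.[CH2:3]=[CH2:4]`. No new bond joins two separate fragments here. C3 and C4 are the two methylene carbons of the saturated bridge. They leave as the alkene `[CH2:3]=[CH2:4]`, and C3-C4 rises to a double bond. C2 carries the chlorine, C10 the nitro group, C5 the trifluoromethyl group and C7 a hydrogen. The six-membered ring of C2, C10, C5, C7, C9 and C8 remains and ends as the arene `O=[N+]([O-])c1c(Cl)cccc1C(F)(F)F`. As drawn, from left to right, this step is a retro-Diels-Alder loss of an alkene from a bicyclooctadiene to an arene.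

Now I need structures to put energies on. I take the saddle point and the minima on both sides as optimised at B3LYP-D3(BJ)/def2-SVP. Every other level I use is a single point on those geometries. How high is the barrier at the level of the optimisation? What comes out with another basis set? What comes out with another functional and another basis set? What follows is electronic energy at B3LYP-D3(BJ)/def2-SVP in the gas phase, with each barrier counted from the reactant at its lowest located minimum, wherever nothing else is named.

I begin at home: the calculation gives a 29.4 kcal/mol barrier above the reactant at its lowest located minimum, in electronic energy at B3LYP-D3(BJ)/def2-SVP in the gas phase. The next single point, with the basis set changed, yields a 28.0 kcal/mol barrier above the reactant at its lowest located minimum, in electronic energy at B3LYP-D3(BJ)/def2-TZVP//B3LYP-D3(BJ)/def2-SVP in the gas phase. Then I change functional and basis set both, and I arrive at a 34.9 kcal/mol barrier above the reactant at its lowest located minimum, in electronic energy at M06-2X/6-31G(d)//B3LYP-D3(BJ)/def2-SVP in the gas phase.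

Now the two sides of the step, the arene and the alkene against the reactant. I start again at home and write down a reaction energy of 2.8 kcal/mol between the separate, relaxed molecules of the two sides, in electronic energy at B3LYP-D3(BJ)/def2-SVP in the gas phase. The single point with the changed basis set yields a reaction energy of -3.5 kcal/mol between the separate, relaxed molecules of the two sides, in electronic energy at B3LYP-D3(BJ)/def2-TZVP//B3LYP-D3(BJ)/def2-SVP in the gas phase. The remaining single point comes to a reaction energy of 8.1 kcal/mol between the separate, relaxed molecules of the two sides, in electronic energy at M06-2X/6-31G(d)//B3LYP-D3(BJ)/def2-SVP in the gas phase.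

I return to the barrier and set each single point against the level of the optimisation. I take the basis set change: in electronic energy in the gas phase, the change from B3LYP-D3(BJ)/def2-SVP to B3LYP-D3(BJ)/def2-TZVP//B3LYP-D3(BJ)/def2-SVP lowers the barrier, counted from the reactant at its lowest located minimum, by 1.4 kcal/mol. I take the remaining single point: in electronic energy in the gas phase, the change from B3LYP-D3(BJ)/def2-SVP to M06-2X/6-31G(d)//B3LYP-D3(BJ)/def2-SVP raises the barrier, counted from the reactant at its lowest located minimum, by 5.5 kcal/mol. Outside that comparison, ωB97M-V/def2-TZVP, which benchmarks usually find more accurate, gives this step a barrier of 36.8 kcal/mol and a reaction energy of +6.6 kcal/mol on the same geometries. In electronic energy the step is therefore uphill, not downhill.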